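What can be read off the drawings before any energy is asked for? In `CC[CH:8]=[N+:2]=[N-:6]` the carbon C8 carries an ethyl group and a hydrogen, and is joined through N2 to the terminal N6. In `N#C[C:3]#[C:7]C#N` each of the alkyne carbons C3 and C7 bears a cyano group, so the two ends of the alkyne are alike. C8-C3 forms and N6-C7 forms, which gives the ring of `CC[C@@H]1N=NC(C#N)=C1C#N`; the reacting atoms form a ring of five atoms at the transition state.

How high should the climb be? The forecaster reasoned that the two cyano groups make the alkyne strongly electron-poor. It reasoned that the ethyl-bearing diazo partner would be a relatively electron-rich and reactive dipole. A low barrier was therefore expected, and the ethyl group was expected to cost little. For the reaction energy, the forecaster argued that two pi bonds would be traded for two sigma bonds. It thought that giving up the triple bond would be costly, and that the ring would lack the stabilisation of its isomer, so a clear but limited release of energy was expected.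

A number needs its convention: energies are given in electronic energy at ωB97M-V/def2-TZVP//B3LYP-D3(BJ)/def2-SVP in the gas phase, unless something else is named, and a barrier is counted from the separated molecules. For the saddle point the calculation finds a barrier of 2.7 kcal/mol in electronic energy above the separated molecules at ωB97M-V/def2-TZVP//B3LYP-D3(BJ)/def2-SVP in the gas phase. The blind forecast of 5.0 kcal/mol for the barrier in electronic energy above the separated molecules at ωB97M-V/def2-TZVP//B3LYP-D3(BJ)/def2-SVP in the gas phase was 2.3 kcal/mol too high. On the other side of the step stands a reaction energy of -61.5 kcal/mol in electronic energy between the separate, relaxed molecules of the two sides at ωB97M-V/def2-TZVP//B3LYP-D3(BJ)/def2-SVP in the gas phase. As to that quantity, the blind forecast of -45.0 kcal/mol for the reaction energy in electronic energy between the separate, relaxed molecules of the two sides at ωB97M-V/def2-TZVP//B3LYP-D3(BJ)/def2-SVP in the gas phase was 16.5 kcal/mol too high.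

Which kind of energy is meant by the barrier? Zero-point energy is the vibrational energy that a molecule keeps even in its lowest state. Including it yields a barrier of 3.8 kcal/mol in electronic energy with zero-point energy above the separated molecules at ωB97M-V/def2-TZVP//B3LYP-D3(BJ)/def2-SVP in the gas phase. Next comes a barrier of 3.1 kcal/mol in enthalpy above the separated molecules at ωB97M-V/def2-TZVP//B3LYP-D3(BJ)/def2-SVP in the gas phase. The harmonic treatment leads to a barrier of 14.9 kcal/mol in free energy (harmonic, 1 atm) above the separated molecules at ωB97M-V/def2-TZVP//B3LYP-D3(BJ)/def2-SVP in the gas phase. With the low modes handled separately one has a barrier of 15.1 kcal/mol in free energy (low modes after Grimme, 1 atm) above the separated molecules at ωB97M-V/def2-TZVP//B3LYP-D3(BJ)/def2-SVP in the gas phase, and with the other standard state a barrier of 13.2 kcal/mol in free energy (low modes after Grimme, 1 M) above the separated molecules at ωB97M-V/def2-TZVP//B3LYP-D3(BJ)/def2-SVP in the gas phase.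

What does the choice of method do? On the geometries optimised at B3LYP-D3(BJ)/def2-SVP, the saddle point's and those of the minima on both sides, the barrier in electronic energy above the separated molecules in the gas phase comes to 0.7 kcal/mol at B3LYP-D3(BJ)/def2-SVP, 7.1 kcal/mol at B3LYP/6-31G(d), 2.8 kcal/mol at ωB97X-D/def2-SVP, 4.7 kcal/mol at ωB97X-D/def2-TZVP and 2.7 kcal/mol at ωB97M-V/def2-TZVP. Against the geometry's own level, going from B3LYP-D3(BJ)/def2-SVP to B3LYP/6-31G(d)//B3LYP-D3(BJ)/def2-SVP, in electronic energy in the gas phase, raises the barrier, counted from the separated molecules, by 6.4 kcal/mol. And a surrounding medium? Going from the gas phase to the SMD (solvation model based on density) continuum model of toluene at B3LYP-D3(BJ)/def2-SVP, in electronic energy, lowers the barrier, counted from the separated molecules, by 1.1 kcal/mol. For the second solvent, going from the gas phase to the SMD (solvation model based on density) continuum model of acetonitrile at B3LYP-D3(BJ)/def2-SVP, in electronic energy, lowers the barrier, counted from the separated molecules, by 3.3 kcal/mol.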